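Two dienes meet one alkyne, and the drawn reaction tells most of what can be read at a glance: `C/[CH:4]=[CH:9]/[CH:8]=[CH2:2].O=[N+]([O-])[C:5]#[C:1]C(F)(F)F>>C[C@H:4]1[CH:9]=[CH:8][CH2:2][C:1](C(F)(F)F)=[C:5]1[N+](=O)[O-]`. The alkyne `O=[N+]([O-])[C:5]#[C:1]C(F)(F)F` carries a nitro group on C5 and a trifluoromethyl group on C1, so each of its two reacting carbons bears a group. The diene `[CH2:2]=[CH:8]/[CH:9]=[CH:4]/C` has a methyl group on C4 and a bare methylene end at C2.

What changes in the second reaction? The diene becomes `[CH2:2]=[CH:8]/[CH:9]=[CH:4]/SC`, with a methylthio group on C4 in place of the methyl group. The alkyne stays as it was. C4 is an atom that gains a bond, and the varied group sits directly on it.

Which bonds are at stake? C2-C1 and C4-C5 form, and the product is a six-membered ring. Within that ring, C8-C9 rises to a double bond, C2-C8 and C9-C4 drop to single bonds, and the triple bond C1-C5 ends as a double bond.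

How should the group on C4 act? The forecaster reasoned that the alkyne would draw electron density from the diene. It argued that the barrier would hang largely on how high the diene's occupied frontier orbital would sit. It judged that the methyl group would be a weak donor. The forecaster reasoned that the sulfur lone pair would conjugate with the diene's pi system and raise that orbital. It mistakenly held that this should also enlarge the coefficient at C4, where the bond to C5 forms; such a donor in fact gives the larger coefficient to the far end, C2. The forecaster expected the methylthio diene to have the lower barrier and put a figure on the gap.

Energies are given in electronic energy at ωB97M-V/def2-TZVP//B3LYP-D3(BJ)/def2-SVP in the gas phase and a barrier is counted from the separated molecules, unless something else is named. The blind forecast that the methylthio member would have the lower barrier holds: the barrier in electronic energy above the separated molecules at ωB97M-V/def2-TZVP//B3LYP-D3(BJ)/def2-SVP in the gas phase for the methyl member, 6.7 kcal/mol, is higher than that for the methylthio member, 3.7 kcal/mol. As for the size of the difference, the blind forecast of 3.0 kcal/mol for the gap by which the methylthio member would lie below the other, both barriers taken in electronic energy above the separated molecules at ωB97M-V/def2-TZVP//B3LYP-D3(BJ)/def2-SVP in the gas phase, came out exactly right, which counts as a hit.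

How far apart do the two barriers stand? The barrier in electronic energy above the separated molecules at ωB97M-V/def2-TZVP//B3LYP-D3(BJ)/def2-SVP in the gas phase of the methylthio member lies 3.0 kcal/mol below that of the methyl member.

What does each transition state look like? The two new bonds can be taken one at a time. Bond orders are Wiberg bond orders in the IAO basis, at B3LYP-D3(BJ)/def2-SVP.

The varied group stands on C4. C4-C5 is the bond to ask about, the new bond at that atom. C4-C5 has made 12% of its change in bond order at the transition state of the methyl member, and C4-C5 has made 7% of its change in bond order at the transition state of the methylthio member.

Then comes C2-C1, the new bond at the methylene end. The two members are about the same in the mean share of their change in bond order that the two forming bonds have made and the share of its change in bond order that C2-C1 has made, all at the transition state. Within the methylthio member, the two bonds can be set against each other: at the transition state of the methylthio member, C4-C5 is less advanced than C2-C1. Along the path, the transition state is early in both members.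

How evenly do the two bonds change? The synchronicity at the transition state of the methyl member, 0.61, is larger than that at the transition state of the methylthio member, 0.39.

Where does the step end? In the ring drawn above, and the reaction energy in electronic energy between the separate, relaxed molecules of the two sides at ωB97M-V/def2-TZVP//B3LYP-D3(BJ)/def2-SVP in the gas phase for the methyl member, -85.5 kcal/mol, and that for the methylthio member, -86.4 kcal/mol, are about the same.

One comparison of barriers remains: the barrier in electronic energy above the separated molecules at B3LYP-D3(BJ)/def2-SVP in the gas phase for the methyl member, -0.1 kcal/mol, is higher than that for the methylthio member, -4.5 kcal/mol.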